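`CC[S@@:6]([CH2:8][CH3:4])=[N:5]C(=O)c1ccccc1F`

Read from the drawing, the sulfur S6 of the reactant bears two ethyl groups and a double bond to the nitrogen N5, and N5 bears a benzoyl group whose ring has a fluorine on the carbon next to the one joined to the carbonyl group: `CC[S@@:6]([CH2:8][CH3:4])=[N:5]C(=O)c1ccccc1F>>[CH2:4]=[CH2:8].CC[S:6][NH:5]C(=O)c1ccccc1F`. The step drawn here, read from left to right, is a syn elimination of a sulfilimine over five centres, the nitrogen taking the beta hydrogen, giving an alkene and a sulfenamide. Only one ethyl group carries labels. Its methylene carbon C8 is bonded to S6, and its methyl carbon C4 bears H4, the beta hydrogen, which is the one of the three methyl hydrogens that moves. The neighbours of N5 in the reactant are S6 and the carbonyl carbon. S6 is not a stereocentre, and carries a stereo mark only because the labels tell its identical ethyl groups apart; formal charges appear on neither S6 nor N5. H4 passes from C4 to N5: H4-C4 breaks and H4-N5 forms. C8-S6 breaks, and that detaches the two labelled carbons from the sulfur. C4-C8 rises to a double bond, and these two carbons leave as ethene, each of them a methylene end. The bond between sulfur and nitrogen is drawn double in the reactant and single in the sulfenamide. In that second product S6 is bonded to an ethyl group and to N5, while N5 is bonded to S6, the former H4 and the carbonyl carbon. S6 carries no stereo mark in the drawing of the sulfenamide. One level serves throughout, B3LYP-D3(BJ)/def2-SVP, and the energies are electronic; barriers are heights above the reactant at its lowest located minimum; the geometries are those optimised in the gas phase, and a solvent model enters by single-point energies on them. In the gas phase this step's barrier is 25.3 kcal/mol; in a conductor-like polarizable continuum model of acetonitrile it is 27.6 kcal/mol; that makes a shift of +2.3 kcal/mol. In the class as counted, 75 steps, a median shift of +3.2 kcal/mol is found, and a span of +1.2 kcal/mol to +4.6 kcal/mol for eight of ten; this step, itself counted, lies within that span. For a further step that belongs to this class, to get the barrier in the conductor-like model of acetonitrile, add 3.2 kcal/mol to the one in the gas phase, plus or minus 2.0 kcal/mol (so far does the span reach from its median); the margin tells how well the one medium's barrier can stand in for the other's, nothing on the continuum model's accuracy; at 2.0 kcal/mol the margin is over half of the median's 3.2 kcal/mol: the rule says which way the barrier shifts rather than how far. On the present step 25.3 kcal/mol plus 3.2 kcal/mol comes out at 28.5 kcal/mol, while the conductor-like model of acetonitrile gives 27.6 kcal/mol; the gap, 0.9 kcal/mol, lies inside the margin; the barrier in the gas phase, left as it is, lies 2.3 kcal/mol from the value computed in the conductor-like model of acetonitrile. This step's gas-phase barrier is better taken from ωB97M-V/def2-TZVP, which on the same geometries gives 35.5 kcal/mol.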